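`CO[C:9]([O:8][C@@H:4](C1CC1)[CH:5]=[CH2:6])=[CH2:7]>>CO[C:9](=[O:8])[CH2:7][CH2:6]/[CH:5]=[CH:4]\C1CC1`

`CO[C:9]([O:8][C@H:4](OC(C)C)[CH:5]=[CH2:6])=[CH2:7]>>CO[C:9](=[O:8])[CH2:7][CH2:6]/[CH:5]=[CH:4]\OC(C)C`

As drawn, from left to right, either reaction is a Claisen-type [3,3]-sigmatropic rearrangement of an allyl vinyl or allyl aryl ether, sulfide or amine.

Both the cyclopropyl member and the isopropoxy member are built on the same chain of six atoms: the methylene end C7 is double-bonded to C9, which carries a methoxy group and is bonded to O8; O8 is bonded to C4, C4 to C5, and C5 is double-bonded to the methylene end C6. In both reactions the new bond C7-C6 forms and O8-C4 breaks. In the same step C9-O8 and C4-C5 each rise to a double bond, while C7-C9 and C5-C6 each drop to a single bond. The one group that is changed stands on C4, an atom that loses a bond, and C4 also bears one hydrogen. In the cyclopropyl member this group is a three-membered carbon ring joined to C4 through one ring carbon. In the isopropoxy member it is an isopropoxy group joined to C4 through its oxygen, and C4 of this reactant bears two oxygen atoms. Each product is a methyl ester with O8 as its carbonyl oxygen on C9. C9 is bonded to the methylene C7, C7 to the methylene C6, and C6 to C5. The changed group stays on C4, now a carbon of the double bond C4-C5.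

At 1.0 kcal/mol or less a gap counts as too close to call; the barriers are given in electronic energy, in the gas phase; either member's barrier starts from the reactant at its lowest located minimum; the geometries come from B3LYP-D3(BJ)/def2-SVP for both levels. Each member's transition state is a boat; the chair paths are not compared here. At M06-2X/def2-TZVP one finds a barrier of 28.3 kcal/mol for the cyclopropyl member and of 23.5 kcal/mol for the isopropoxy member; the gap is 4.8 kcal/mol, and the lower barrier is the isopropoxy member's. At ωB97M-V/def2-TZVP the calculation gives 27.1 kcal/mol for the cyclopropyl member and 22.3 kcal/mol for the isopropoxy member; the isopropoxy member's is the lower by 4.8 kcal/mol. The change from M06-2X/def2-TZVP to ωB97M-V/def2-TZVP moves the cyclopropyl member's barrier by -1.2 kcal/mol and the isopropoxy member's by -1.2 kcal/mol: taken as the isopropoxy member's barrier less the cyclopropyl member's, the gap is -4.8 kcal/mol before the change and after, the same to the tenth. Over 1,459 counted pairs, made of 1,490 reactions of this class, a gap moves by 0.2 kcal/mol in the median where a barrier moves by 1.2 kcal/mol (sizes alone), and by 0.4 kcal/mol or less in eight pairs of ten; where the gap is called at M06-2X/def2-TZVP, in 820 pairs, the order holds at ωB97M-V/def2-TZVP in 753, turns in none and is too close to call in 67; the count takes in this pair too. Should a further pair of this class come up, the gap at M06-2X/def2-TZVP carries over to ωB97M-V/def2-TZVP as it is, within 0.4 kcal/mol in eight cases of ten; a single barrier is another matter: its median move, 1.2 kcal/mol, is at least twice the gap's, 0.2 kcal/mol; these numbers are on the change of level alone, not on how true either level is. The gap of this pair moves by 0.0 kcal/mol, which lies within the 0.4 kcal/mol that covers eight cases of ten; the isopropoxy member has the lower barrier at M06-2X/def2-TZVP and at ωB97M-V/def2-TZVP alike: the order holds.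

How often such an estimate holds was counted on some computed cases of the class; for further cases it may hold less often.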